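`CC(C)[C:9]#[N+:8][O-:3].C[C:7](C(F)(F)F)=[CH2:5]`

Bonds to make: C9-C7 forms and O3-C5 forms. Nothing is broken outright. As drawn, C9-N8 goes from triple to double and C7-C5 drops to a single bond.

The two molecules are the nitrile oxide `CC(C)C#[N+][O-]` and the alkene `C=C(C)C(F)(F)F`; with labels the step is `CC(C)[C:9]#[N+:8][O-:3].C[C:7](C(F)(F)F)=[CH2:5]>>CC(C)[C:9]1=[N:8][O:3][CH2:5][C@:7]1(C)C(F)(F)F`. C9 carries the isopropyl group and is the carbon end of the three-atom unit C9, N8, O3. O3 is the other end and bears the formal negative charge, with the positive one on N8. In the alkene, C7 holds both a methyl group and the trifluoromethyl group, while C5 is the plain methylene end. In this regiochemistry the carbon end of the nitrile oxide meets the substituted carbon and the oxygen meets the methylene. The product `CC(C)[C:9]1=[N:8][O:3][CH2:5][C@:7]1(C)C(F)(F)F` is a five-membered heterocycle with a quaternary stereocentre at C7. At the saddle point the reacting atoms C9, N8, O3, C5 and C7 form a ring of five.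

The saddle point and the minima on both sides were optimised at B3LYP-D3(BJ)/def2-SVP; each other level is a single point on those structures. Convention for these notes: unless something else is named, an energy here is an electronic energy at B3LYP-D3(BJ)/def2-SVP in the gas phase, and a barrier is counted from the separated molecules.

Questions for later: how does the barrier differ when the level is changed? And how high is it at each level?

Shifts come before the barriers, taking the levels by name. To begin, in electronic energy in the gas phase, the change from B3LYP-D3(BJ)/def2-SVP to PBE0-D3(BJ)/def2-SVP//B3LYP-D3(BJ)/def2-SVP moves the barrier, counted from the separated molecules, by 0.5 kcal/mol, which counts as about the same. Next level, same basis set: in electronic energy in the gas phase, the change from B3LYP-D3(BJ)/def2-SVP to ωB97X-D/def2-SVP//B3LYP-D3(BJ)/def2-SVP raises the barrier, counted from the separated molecules, by 3.6 kcal/mol. With the other basis set, in electronic energy in the gas phase, the change from B3LYP-D3(BJ)/def2-SVP to ωB97X-D/6-311+G(d,p)//B3LYP-D3(BJ)/def2-SVP raises the barrier, counted from the separated molecules, by 5.8 kcal/mol.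

Now the barriers themselves, in the same order. The geometry's own level has a barrier in electronic energy above the separated molecules at B3LYP-D3(BJ)/def2-SVP in the gas phase that comes to 8.4 kcal/mol. The single point that comes next yields a barrier in electronic energy above the separated molecules at PBE0-D3(BJ)/def2-SVP//B3LYP-D3(BJ)/def2-SVP in the gas phase that comes to 8.8 kcal/mol. Then I have a barrier in electronic energy above the separated molecules at ωB97X-D/def2-SVP//B3LYP-D3(BJ)/def2-SVP in the gas phase that comes to 12.0 kcal/mol. The remaining entry is a barrier in electronic energy above the separated molecules at ωB97X-D/6-311+G(d,p)//B3LYP-D3(BJ)/def2-SVP in the gas phase that comes to 14.2 kcal/mol.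

Reaction energies, kept apart from the barriers. For the geometry's own level the calculation finds a reaction energy in electronic energy between the separate, relaxed molecules of the two sides at B3LYP-D3(BJ)/def2-SVP in the gas phase that comes to -41.6 kcal/mol. After it stands a reaction energy in electronic energy between the separate, relaxed molecules of the two sides at PBE0-D3(BJ)/def2-SVP//B3LYP-D3(BJ)/def2-SVP in the gas phase that comes to -47.8 kcal/mol. The third entry is a reaction energy in electronic energy between the separate, relaxed molecules of the two sides at ωB97X-D/def2-SVP//B3LYP-D3(BJ)/def2-SVP in the gas phase that comes to -48.0 kcal/mol. To close the set, note a reaction energy in electronic energy between the separate, relaxed molecules of the two sides at ωB97X-D/6-311+G(d,p)//B3LYP-D3(BJ)/def2-SVP in the gas phase that comes to -43.9 kcal/mol.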